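Take the drawing first, and read what sits on the reacting atoms: `C1C[C:2](=[O+:6][O-:4])C1.CC(C)[OH:3]>>CC(C)[O:3][C:2]1([O:6][OH:4])CCC1`. The left-hand molecule holds a ring of four carbon atoms. C2 is one of them, flanked by two methylene groups, and it carries O6 by a double bond. O6 bears a formal plus charge and is joined to O4, which bears a formal minus charge. In the right-hand molecule, O3 carries H3 and sits on a carbon with two methyl groups. As drawn, from left to right, this step is an addition of the O-H bond of a single water or alcohol molecule across a carbonyl oxide, computed in the gas phase. Partner A is `[O-:4][O+:6]=[C:2]1CCC1`, which bears C2, O4 and O6, and partner B is `CC(C)[OH:3]`, which bears O3 and H3.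

What must happen to these atoms? Two bonds form, C2-O3 and O4-H3, and one breaks, O3-H3. In the same step, C2-O6 drops to a single bond. So you have three questions open. How far has each bond come at the saddle point? Does H3 leave O3 and reach O4 in one motion? And which partner gives electrons?

Start with the geometry. The optimised structure has lengths of 2.01 Å for C2-O3 and 1.45 Å for O4-H3 and 1.08 Å for O3-H3 at the transition state. Now, how far has each bond come? You need a word on terms here: charges are IAO charges and bond orders are Wiberg bond orders in the IAO basis, at B3LYP-D3(BJ)/def2-SVP. For the two new bonds, the bond order of C2-O3 at the transition state, 0.33, and that of O4-H3, 0.28, are about the same. The bond that H3 is leaving has a bond order of 0.60 for O3-H3 at the transition state, next to a bond order of 1.36 for C2-O6. The three forming and breaking bonds have made 25% of their change in bond order on average.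

What about the hydrogen? Along the path O4-H3 and O3-H3 change together, and at the transition state, O4-H3 and O3-H3 are about equally far along. Where does that place the saddle point between the two ends? The transition state is early, and the path runs in one stage.

From here on, unless the sentence names something else, read every energy as electronic energy at ωB97M-V/def2-TZVP on geometries from B3LYP-D3(BJ)/def2-SVP in the gas phase and every barrier as measured from the separated molecules. Which partner gives electrons, then? Partner B has given up 0.06 e of charge at the transition state, and partner A has taken up 0.06 e of charge at the transition state. Look at the orbitals too: the gap from the HOMO of partner A to the LUMO of partner B at B3LYP-D3(BJ)/def2-SVP, 7.2 eV, is larger than the gap from the HOMO of partner B to the LUMO of partner A at B3LYP-D3(BJ)/def2-SVP, 5.4 eV.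

What does it cost to bend each partner into shape? The electronic distortion energy of partner B at B3LYP-D3(BJ)/def2-SVP in the gas phase, 6.3 kcal/mol, is smaller than that of partner A, 13.0 kcal/mol. Against that cost stands an electronic interaction energy of -32.1 kcal/mol between the two distorted partners at the transition state at B3LYP-D3(BJ)/def2-SVP in the gas phase.

How high is the barrier? The step has a barrier of 5.2 kcal/mol at ωB97M-V/def2-TZVP//B3LYP-D3(BJ)/def2-SVP in the gas phase, in electronic energy, above the complex of the two partners. Beside that stands a barrier of -8.7 kcal/mol at ωB97M-V/def2-TZVP//B3LYP-D3(BJ)/def2-SVP in the gas phase, in electronic energy, above the separated molecules. Counted from the separated molecules this barrier is negative: the two first bind to a complex 13.9 kcal/mol below them, and the saddle point still lies below where they started. And where does the step end? The calculation arrives at a reaction energy of -50.5 kcal/mol at ωB97M-V/def2-TZVP//B3LYP-D3(BJ)/def2-SVP in the gas phase, in electronic energy, between the separate, relaxed molecules of the two sides.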